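Question: which number is the barrier of the step `Br/[CH:1]=[CH:3]/[CH:7]=[CH2:8].COC(=O)[C:5](CO)=[CH2:4]>>COC(=O)[C@:5]1(CO)[CH2:8][CH:7]=[CH:3][C@@H:1](Br)[CH2:4]1`, and how does it move with the kind of energy?

Bromine sits on C1, one terminus of the diene `[CH2:8]=[CH:7]/[CH:3]=[CH:1]/Br`, and the other terminus, C8, is a methylene end. In `[CH2:4]=[C:5](CO)C(=O)OC`, C5 carries the ester group and the hydroxymethyl group, while C4 is a methylene end. The new bonds are C8-C5 and C1-C4. C7-C3 rises to a double bond. C8-C7 drops to a single bond, as do C3-C1 and C5-C4. A ring of six atoms closes in `COC(=O)[C@]1(CO)CC=C[C@@H](Br)C1`.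

The step drawn here, read from left to right, is a Diels-Alder reaction.

The forecaster reasoned that the ester group should lower the frontier orbital energy of the alkene and make it a reasonable partner. The forecaster expected the bromine at C1 to leave the diene neither strongly activated nor deactivated. The fully substituted C5 should raise the barrier somewhat. Two pi bonds giving way to two sigma bonds should release energy, and the quaternary centre at C5 should temper that release slightly.

For the step itself, energies are given in electronic energy at ωB97M-V/def2-TZVP//B3LYP-D3(BJ)/def2-SVP in the gas phase and a barrier is counted from the separated molecules, unless something else is named. The calculation arrives at a 17.9 kcal/mol barrier at ωB97M-V/def2-TZVP//B3LYP-D3(BJ)/def2-SVP in the gas phase, in electronic energy, above the separated molecules. The blind forecast of 23.0 kcal/mol for the barrier in electronic energy above the separated molecules at ωB97M-V/def2-TZVP//B3LYP-D3(BJ)/def2-SVP in the gas phase was 5.1 kcal/mol too high.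

The zero-point term comes next and brings a 19.5 kcal/mol barrier at ωB97M-V/def2-TZVP//B3LYP-D3(BJ)/def2-SVP in the gas phase, in electronic energy with zero-point energy, above the separated molecules. Enthalpy follows, with an 18.8 kcal/mol barrier at ωB97M-V/def2-TZVP//B3LYP-D3(BJ)/def2-SVP in the gas phase, in enthalpy, above the separated molecules. Free energy then gives a 33.2 kcal/mol barrier at ωB97M-V/def2-TZVP//B3LYP-D3(BJ)/def2-SVP in the gas phase, in free energy (harmonic, 1 atm), above the separated molecules. Treating the low modes after Grimme yields a 33.8 kcal/mol barrier at ωB97M-V/def2-TZVP//B3LYP-D3(BJ)/def2-SVP in the gas phase, in free energy (low modes after Grimme, 1 atm), above the separated molecules.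

The standard state of a free energy for a dissolved species is the fixed reference concentration at which each species is counted, in place of a fixed gas pressure. Harmonic modes on that footing give a 31.3 kcal/mol barrier at ωB97M-V/def2-TZVP//B3LYP-D3(BJ)/def2-SVP in the gas phase, in free energy (harmonic, 1 M), above the separated molecules. Low modes after Grimme on that footing give a 31.9 kcal/mol barrier at ωB97M-V/def2-TZVP//B3LYP-D3(BJ)/def2-SVP in the gas phase, in free energy (low modes after Grimme, 1 M), above the separated molecules.

The step ends with a -45.0 kcal/mol reaction energy at ωB97M-V/def2-TZVP//B3LYP-D3(BJ)/def2-SVP in the gas phase, in electronic energy, between the minima at the two ends of the path. The same minima show a -41.9 kcal/mol reaction energy at B3LYP-D3(BJ)/def2-SVP in the gas phase, in electronic energy, between the minima at the two ends of the path. The two sides yield a -47.6 kcal/mol reaction energy at ωB97M-V/def2-TZVP//B3LYP-D3(BJ)/def2-SVP in the gas phase, in electronic energy, between the separate, relaxed molecules of the two sides. The blind forecast of -40.0 kcal/mol for the reaction energy in electronic energy between the separate, relaxed molecules of the two sides at ωB97M-V/def2-TZVP//B3LYP-D3(BJ)/def2-SVP in the gas phase was 7.6 kcal/mol too high.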